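`C=C[N:7]=[N+:1]=[N-:8].c1coc(C[C:3]#[CH:4])n1>>C=C[n:7]1[n:1][n:8][cH:4][c:3]1Cc1ncco1`

`C=C[N:7]=[N+:1]=[N-:8].COC(=O)CC[C:3]#[CH:4]>>C=C[n:7]1[n:1][n:8][cH:4][c:3]1CCC(=O)OC`

Read from left to right, both reactions drawn here are of one class: each is a 1,3-dipolar cycloaddition of an azide to an alkyne.

Both reactions, the oxazol-2-yl member and the (methoxycarbonyl)methyl member, start from the same vinyl azide: a chain of three nitrogens with the vinyl group on N7, then the central N1 and the end nitrogen N8. The partner in each is an alkyne with a terminal carbon C4, which carries hydrogen, and an inner carbon C3, which carries a methylene carbon. Two bonds form in both members, N7-C3 and N8-C4, and no bond is drawn as breaking. The triple bond C3-C4 ends up as a ring bond, and N1-N8 also ends up in the ring. The changed group hangs on that methylene carbon, one atom away from C3, which gains a bond; it sits on no reacting atom. In the oxazol-2-yl member it is an oxazole ring, joined through the carbon between its oxygen and its nitrogen. In the (methoxycarbonyl)methyl member it is a second methylene carrying a methyl ester. Each product is a triazole, a five-membered ring of three nitrogens and two carbons. The vinyl group stays on N7, the side chain on C3 and the hydrogen on C4.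

A gap is called only where it is larger than 1.0 kcal/mol; each structure is the one optimised at B3LYP-D3(BJ)/def2-SVP, whatever the level of its energy; the kind of energy and the medium stay the same throughout: electronic energy, in the gas phase; both members' barriers are counted from the separated molecules.

The oxazol-2-yl member comes to a barrier of 17.5 kcal/mol at B3LYP/def2-SVP, the (methoxycarbonyl)methyl member to one of 19.3 kcal/mol; between the two lies a gap of 1.8 kcal/mol, the oxazol-2-yl member being the lower.

The oxazol-2-yl member's barrier stands at 10.9 kcal/mol and the (methoxycarbonyl)methyl member's at 12.6 kcal/mol at B3LYP-D3(BJ)/def2-SVP; the gap is 1.7 kcal/mol, and the lower barrier is the oxazol-2-yl member's.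

The oxazol-2-yl member's barrier moves by -6.6 kcal/mol from B3LYP/def2-SVP to B3LYP-D3(BJ)/def2-SVP, the (methoxycarbonyl)methyl member's by -6.7 kcal/mol: the gap (the (methoxycarbonyl)methyl member's barrier less the oxazol-2-yl member's) goes from +1.8 kcal/mol to +1.7 kcal/mol and so moves by 0.1 kcal/mol.

Over 420 counted pairs, made of 327 reactions of this class, a single barrier moves by a median of 6.4 kcal/mol, the gap of a pair by a median of 0.6 kcal/mol, signs left aside; eight of ten gaps keep within 1.4 kcal/mol; the order that is called at B3LYP/def2-SVP, in 213 pairs, stands at B3LYP-D3(BJ)/def2-SVP in 163, is turned round in 7 and is too close to call in 43; the count holds this pair too.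

As for a further pair of this class, what the gap is at B3LYP/def2-SVP serves as the estimate at B3LYP-D3(BJ)/def2-SVP, and 1.4 kcal/mol is what eight of ten keep within; against a gap's 0.6 kcal/mol, a barrier's own median move is 6.4 kcal/mol: twice as much or more; the 1.4 kcal/mol comes from the spread of the gaps' moves and holds nothing of the error of either level.

This pair's gap moves by 0.1 kcal/mol, within the 1.4 kcal/mol that eight of ten keep; the oxazol-2-yl member has the lower barrier at B3LYP/def2-SVP and at B3LYP-D3(BJ)/def2-SVP alike: the order holds.

How often such an estimate holds was counted on some computed cases of the class; for further cases it may hold less often.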